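The question: which bonds change in the step `C[C@@:4]1(c2ncco2)[CH2:2][C:1](=O)[O:3]1>>C[C:4](c1ncco1)=[CH2:2].O=[C:1]=[O:3]`, and how high is its barrier?

C2-C1 and C4-O3 have to break, C2-C4 rises to a double bond, and O3-C1 rises to a double bond. All four of these bonds belong to the lactone ring of the reactant `C[C@@:4]1(c2ncco2)[CH2:2][C:1](=O)[O:3]1`. That ring has four members, three carbons and one oxygen. Going round it from the carbonyl group: C1 carries the carbonyl oxygen and is bonded to C2 and O3; C2 is a methylene carbon bonded to C4; C4 carries the methyl group and the oxazole ring and is bonded to O3.

The two bonds that break share no atom, and neither do the two that rise to double bonds, so the ring comes apart into two fragments of two ring atoms each. The fragment of C2 and C4 is the alkene `[CH2:2]=[C:4](C)c1ncco1`: C2 is its methylene end and keeps both hydrogens, and C4 keeps the methyl group and the oxazole ring. The fragment of C1 and O3 is carbon dioxide, `O=[C:1]=[O:3]`, in which C1 is double-bonded to O3 and to the oxygen of the former carbonyl group.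

No hydrogen moves in this step, and no bond of the methyl group or of the oxazole ring changes. C4 is the one stereocentre of the reactant, and the alkene has no stereocentre left. The oxazole ring stays bonded to C4 through the ring carbon that lies between its nitrogen and its oxygen, so the double bond of the alkene stands directly on that ring. All atoms of the reactant end up in the two products, and nothing else enters: one molecule gives two. Reactant and products are joined by one saddle point, and its height is what remains to be answered.

No structure was relaxed in a solvent: each number there rests on single points at the gas-phase geometries and is set against the gas phase; energies are electronic, at B3LYP-D3(BJ)/def2-SVP, the barrier counted from the minimum at the reactant end of the path; 0.5 kcal/mol or less counts as about the same. For the cleavage of the lactone ring, the calculation gives a barrier of 28.9 kcal/mol in the gas phase. For acetonitrile, the conductor-like model lowers the barrier by 5.4 kcal/mol; SMD lowers it by 4.6 kcal/mol. For toluene, the conductor-like model lowers the barrier by 2.7 kcal/mol; SMD lowers it by 2.2 kcal/mol. Of the two solvents in the conductor-like model, acetonitrile gives the lower barrier, by 2.7 kcal/mol. The charges are IAO charges. The labelled atoms are the carbonyl carbon C1, the methylene carbon C2, the lactone oxygen O3 and the substituted carbon C4, and at them C2-C1 and C4-O3 break, and C2-C4 and O3-C1 rise to double bonds. At the transition state the labelled atoms bear 0.22 e more charge, signs aside, than at the reactant end of the path. Take 100 steps computed alike whose labelled atoms bear over 0.10 e more charge, signs aside, at the transition state: acetonitrile in the conductor-like model lowers the barrier in 64 of them, leaves it about the same in 20 and raises it in 16; this step is among the 64 with the lower barrier; in SMD acetonitrile lowers this step's barrier. On the same geometries the more reliable ωB97M-V/def2-TZVP gives this step a gas-phase barrier of 37.6 kcal/mol.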